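A forecaster shown `c1c[c:3]([C:8](=[O:4])[N-:5][Cl:1])co1>>c1c[c:3]([N:5]=[C:8]=[O:4])co1.[Cl-:1]` would look at once at N5, the anionic nitrogen that carries the chlorine. As drawn, from left to right, this step is a Hofmann rearrangement of an N-haloamide anion to an isocyanate and a halide ion.

As drawn, C3 of the five-membered ring carries C8, and C8 carries O4 and N5. Cl1 is bound to N5, and the negative charge stands on N5 too. On the product side N5 is bound to C3, C8 stands between N5 and O4, and chloride appears as a separate ion. So C3-N5 forms, C3-C8 breaks and N5-Cl1 breaks, while C8-N5 rises to a double bond. The ring itself, five atoms with one oxygen among them, is drawn unchanged on both sides.

The forecaster pictured these changes as coupled. It reasoned that C3 would slide from C8 onto N5 as the nitrogen-chlorine bond stretched, so that an electron-poor nitrene would never be fully formed. The negative charge on N5 was thought to push chloride out, and the forecaster expected the surrounding medium to soften the barrier further. The forecaster argued that the electrons of the migrating ring could donate into the deficiency developing at N5. It judged that this effect should be real but limited at C3. The forecaster inferred a single figure for the barrier from these arguments. It pictured the migrating carbon as a bridge above the carbon-nitrogen axis. C3-C8 should be stretched at that point, and C3-N5 should still be long. The loss of chloride should be well along there but incomplete. Bond breaking and bond forming should both stand partway, and the forecaster concluded that the transition state would be central.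

What does it cost to pass from one side of the drawing to the other, and how far has each bond come at the top of the climb? Barriers are counted from the minimum at the reactant end of the path; the geometries were optimised in that medium too; unless something else is named they are given in free energy (low modes after Grimme, 1 atm), in a conductor-like polarizable continuum model of water, at ωB97M-V/def2-TZVP//B3LYP-D3(BJ)/ma-def2-SVP (with p functions on hydrogen). The climb from `O=C([N-]Cl)c1ccoc1` comes out as a barrier of 21.5 kcal/mol in free energy (low modes after Grimme, 1 atm) above the minimum at the reactant end of the path at ωB97M-V/def2-TZVP//B3LYP-D3(BJ)/ma-def2-SVP (with p functions on hydrogen) in a conductor-like polarizable continuum model of water. The blind forecast of 22.0 kcal/mol for the barrier in free energy (low modes after Grimme, 1 atm) above the minimum at the reactant end of the path at ωB97M-V/def2-TZVP//B3LYP-D3(BJ)/ma-def2-SVP (with p functions on hydrogen) in a conductor-like polarizable continuum model of water came out 0.5 kcal/mol too high, which counts as a hit. Across the whole step the calculation also has a reaction energy in free energy (low modes after Grimme, 1 atm) between the minima at the two ends of the path at ωB97M-V/def2-TZVP//B3LYP-D3(BJ)/ma-def2-SVP (with p functions on hydrogen) in a conductor-like polarizable continuum model of water that comes to -36.1 kcal/mol.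

The geometry can now be taken bond by bond. The bond that ties the ring to the carbonyl carbon opens with a C3-C8 distance of 1.50 Å at the reactant end of the path, and the optimised structure then shows a C3-C8 distance of 1.57 Å at the transition state. The forecast of 1.80 Å for C3-C8 came out 0.23 Å too long. The bond that replaces it finishes with a C3-N5 distance of 1.38 Å at the product end of the path, against a C3-N5 distance of 1.91 Å at the transition state. The forecast of 2.10 Å for C3-N5 came out 0.19 Å too long. The third bond of the drawing starts from an N5-Cl1 distance of 1.80 Å at the reactant end of the path and reaches an N5-Cl1 distance of 2.43 Å at the transition state.

Lengths are one measure of how far a bond has come, and bond orders are another. By bond order is meant the Wiberg bond order in the IAO basis, by charge the IAO charge, at B3LYP-D3(BJ)/ma-def2-SVP (with p functions on hydrogen). The same structure carries C3-N5 with a bond order of 0.36 at the transition state, C3-C8 with a bond order of 0.73 and N5-Cl1 with a bond order of 0.32. Around the carbonyl carbon the calculation adds C8-N5 with a bond order of 1.60 and O4-C8 with a bond order of 1.57.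

The atoms can be followed in the same way. The chlorine holds a charge of -0.11 e on Cl1 at the reactant end of the path, set against a charge of -0.72 e on Cl1 at the transition state. The nitrogen holds a charge of -0.55 e on N5 at the reactant end of the path, set against a charge of -0.33 e on N5 at the transition state. For the two carbons the pairs are a charge of -0.10 e on C3 at the reactant end of the path with a charge of -0.04 e on C3 at the transition state, and a charge of 0.37 e on C8 at the reactant end of the path with a charge of 0.43 e on C8 at the transition state.

The sequence along the path is the next matter. Along the path the bonds change in one stage. Along the path N5-Cl1 changes before C3-N5, and along the path N5-Cl1 changes before C3-C8. In terms of progress, N5-Cl1 has covered 66% of the way to its product bond order at the transition state, while C3-N5 has covered 32% of the way to its product bond order, and C3-C8 has covered 25% of the way to its product bond order. On average the three forming and breaking bonds stand at 41% of their change in bond order. The blind forecast that the transition state would be central holds: this is a central transition state.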